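The 2-furyl member: `[CH:2]#[N+:6][O-:1].O=C/[CH:3]=[CH:7]/c1ccco1>>O=C[C@H:3]1[CH:2]=[N:6][O:1][C@@H:7]1c1ccco1`. The methoxy member: `[CH:2]#[N+:6][O-:1].CO/[CH:7]=[CH:3]/C=O>>CO[C@H:7]1[O:1][N:6]=[CH:2][C@@H:3]1C=O`. The two reactions shown share their class: either one, taken from left to right as drawn, is a 1,3-dipolar cycloaddition of a nitrile oxide to an alkene.

Common to the 2-furyl member and the methoxy member is the left-hand molecule that carries C2, N6 and O1: in each it is the same nitrile oxide, with these three atoms in a row, a hydrogen on C2, a triple bond C2-N6, a formal positive charge on N6 and a formal negative charge on O1. The second molecule on the left-hand side is in each an alkene with the double bond C3-C7 and a formyl group on C3. The right-hand side is in each a single molecule, built on a ring of five atoms in the sequence C2, C3, C7, O1, N6. Two bonds are new on that side: C2-C3 and O1-C7 form. C2-N6 is a double bond there, and C3-C7 drops to a single bond. No bond between the labelled atoms is gone altogether, and N6 and O1 carry no formal charge on the right. The one group that is changed is the substituent on C7: a 2-furyl group in the 2-furyl member, and in the methoxy member a methoxy group, bound through its oxygen. On each side it stands directly on C7, an atom whose bonds change: on the left at one end of the double bond, on the right on a ring atom bonded to O1 and C3.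

Reaction energies are ranked with their signs, the more negative being the lower, and not ranked at 1.0 kcal/mol or less apart; the four reaction energies are electronic energies, computed at B3LYP-D3(BJ)/def2-SVP; the four numbers rest on the structures optimised in the gas phase; right-hand side less left-hand side, taken between the separate, relaxed molecules of the two sides: that is either member's reaction energy. In the gas phase the 2-furyl member shows a reaction energy of -30.8 kcal/mol, the methoxy member one of -36.5 kcal/mol: a difference of 5.7 kcal/mol, and the methoxy member lies lower. For the reaction energy in a conductor-like polarizable continuum model of toluene the calculation returns -30.1 kcal/mol for the 2-furyl member and -35.3 kcal/mol for the methoxy member; the difference comes to 5.2 kcal/mol, and the lower value belongs to the methoxy member. Run the methoxy member's reaction forwards and the 2-furyl member's backwards, on paper: the energy of that exchange is the methoxy member's reaction energy less the 2-furyl member's. From the gas phase to the conductor-like model of toluene, +0.7 kcal/mol is the shift of the 2-furyl member's reaction energy and +1.2 kcal/mol that of the methoxy member's; the difference reads -5.7 kcal/mol in the gas phase and -5.2 kcal/mol in the conductor-like model of toluene and so changes by 0.5 kcal/mol. For this class the count runs over 865 pairs, which draw on 961 reactions: the median shift of a reaction energy is 0.4 kcal/mol in size, the median change of a difference 0.3 kcal/mol; eight in ten differences change by 0.7 kcal/mol or less; 624 pairs can be ranked in the gas phase, and in the conductor-like model of toluene the ranking is unchanged in 589, reversed in none and lost, as too close, in 35; that count includes this pair. For one more pair from the class, take the difference as it stands in the gas phase and use that value in the conductor-like model of toluene: eight pairs out of ten stay within 0.7 kcal/mol; of the 624 ranked pairs the ranking survives in 589; single reaction energies are shifted more, but less than twice as much: 0.4 kcal/mol against 0.3 kcal/mol in the median; the 0.7 kcal/mol reflects how the differences scatter, not how accurate the continuum model is. For this pair the rule is off by 0.5 kcal/mol, a miss within the 0.7 kcal/mol that covers eight pairs in ten; the ranking is the same both times: the methoxy member lies lower in the gas phase and in the conductor-like model of toluene.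

How often such an estimate holds was counted on some computed cases of the class; for further cases it may hold less often.

For steps of this kind the more reliable ωB97M-V/def2-TZVP puts the gas-phase reaction energy about 7 kcal/mol lower than B3LYP-D3(BJ)/def2-SVP does.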